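`C[C@:4]1([CH:1]=O)[CH:5]=[CH:8][CH:6]=[C:9]1C1CCC1`

In the reactant, C4 is a ring carbon of a five-membered ring that carries no hydrogen: it bears a methyl group and a formyl group, whose carbon is C1, and its ring neighbours are C5 and C9. C5 carries a hydrogen and is joined by a double bond to C8. C9 carries a cyclobutyl group and is joined by a double bond to C6, and a single bond links C8 to C6. The reaction as drawn is `C[C@:4]1([CH:1]=O)[CH:5]=[CH:8][CH:6]=[C:9]1C1CCC1>>C[C:4]1=[C:9](C2CCC2)[CH:6]=[CH:8][C@@H:5]1[CH:1]=O`. The step drawn here, read from left to right, is a [1,5]-sigmatropic shift of an acyl group around a cyclopentadiene ring. The formyl carbon C1 moves from C4 to the neighbouring ring carbon C5, so C1-C5 forms and C1-C4 breaks. The drawing also redistributes the ring's double bonds: C4-C9 rises to a double bond, C5-C8 drops to a single bond, C8-C6 rises to a double bond, and C6-C9 drops to a single bond. On the product side, C5 bears both the formyl group and its hydrogen. The methyl group stays on C4, the cyclobutyl group stays on C9, and the ring keeps its five members.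

What follows is electronic energy at B3LYP-D3(BJ)/def2-SVP in the gas phase wherever nothing else is named, with each barrier counted from the minimum at the reactant end of the path. In the same way, the bond orders are of Wiberg's kind, in the IAO basis and the charges are IAO charges. The atom to watch is C1, shared by the two changing bonds: 2% into the stretch of the path in which the bonds change, the electronic energy at B3LYP-D3(BJ)/def2-SVP in the gas phase stands at 3.2 kcal/mol above the minimum at the reactant end of the path; C1-C5 is 2.23 Å long (bond order 0.10), C1-C4 is 1.57 Å long (0.86).

Where does the transition state lie? The transition state lies at 43% of the stretch of the path in which the bonds change. How high does it stand? The calculation gives a 14.8 kcal/mol barrier in electronic energy above the minimum at the reactant end of the path at B3LYP-D3(BJ)/def2-SVP in the gas phase. Beside it, the computed profile has a 15.7 kcal/mol barrier in electronic energy above the minimum at the reactant end of the path at ωB97M-V/def2-TZVP//B3LYP-D3(BJ)/def2-SVP in the gas phase. How far have the two bonds at C1 changed at that saddle point? The two forming and breaking bonds have made 50% of their change in bond order at the transition state, on average: by that measure (under 40% early, over 60% late) it is central; where it lies on the way, in per cent of the stretch, is another measure. Which of C1-C4 and C1-C5 has come further there? At the transition state, C1-C4 and C1-C5 are about equally far along. And do these two bonds change together or one after the other? Along the path C1-C4 and C1-C5 change together.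

Attention returns to C1 and its two bonds on the far side of the saddle point: 98% into the stretch of the path in which the bonds change, the electronic energy at B3LYP-D3(BJ)/def2-SVP in the gas phase stands at 3.2 kcal/mol above the minimum at the reactant end of the path; C1-C5 is 1.56 Å long (bond order 0.89), C1-C4 is 2.26 Å long (0.09). At 98% of that stretch the path is not yet at its end: the energy there lies 3.2 kcal/mol above the minimum at the product end of the path. The shift has a reaction energy of 0.0 kcal/mol in electronic energy between the minima at the two ends of the path at B3LYP-D3(BJ)/def2-SVP in the gas phase.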